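`N#C[C:9]1(C#N)[CH2:5][N:1]1c1c(F)c(F)c(F)c(F)c1F>>N#C[C-:9](C#N)[N+:1](c1c(F)c(F)c(F)c(F)c1F)=[CH2:5]`

`N#Cc1ccc([N:1]2[CH2:5][C:9]2(C#N)C#N)cc1>>N#Cc1ccc([N+:1](=[CH2:5])[C-:9](C#N)C#N)cc1`

As drawn, from left to right, either reaction is a ring opening of an aziridine to an azomethine ylide.

What stays the same in the pentafluorophenyl member and the 4-cyanophenyl member is the ring that opens. Each reactant is an aziridine, a three-membered ring of one nitrogen and two carbons. In both, N1 is the ring nitrogen, C5 is a methylene carbon, and C9 is a quaternary carbon bearing two cyano groups. C9-C5 breaks. No bond forms between atoms that were apart in the reactant. N1 stays bonded to C5 and to C9, and the ring becomes an open chain of three atoms with N1 in the middle. N1-C5 rises to a double bond. Each product carries a positive formal charge on N1 and a negative formal charge on C9, which keeps its two cyano groups. The one group that is changed is the aryl group on N1. It stands directly on the atom at which the double bond to C5 appears, and that atom is bonded to both ends of the breaking bond. In the pentafluorophenyl member, this group is a benzene ring with fluorine on all five carbons not bonded to N1. In the 4-cyanophenyl member, it is a benzene ring with a cyano group on the carbon opposite N1 and hydrogen on the other four. The aryl group stays on N1 in each product.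

Each structure is the one optimised at B3LYP-D3(BJ)/def2-SVP, whatever the level of its energy; gaps of 1.0 kcal/mol or less are left uncalled; every barrier below is an electronic energy in the gas phase; either member's barrier starts from the reactant at its lowest located minimum. The pentafluorophenyl member's barrier stands at 29.2 kcal/mol and the 4-cyanophenyl member's at 25.1 kcal/mol at B3LYP-D3(BJ)/def2-SVP; the gap is 4.1 kcal/mol, and the lower barrier is the 4-cyanophenyl member's. At ωB97M-V/def2-TZVP the calculation gives 38.5 kcal/mol for the pentafluorophenyl member and 33.5 kcal/mol for the 4-cyanophenyl member, a gap of 5.0 kcal/mol with the 4-cyanophenyl member as the lower. Set against B3LYP-D3(BJ)/def2-SVP, ωB97M-V/def2-TZVP moves the pentafluorophenyl member's barrier by +9.3 kcal/mol and the 4-cyanophenyl member's by +8.4 kcal/mol; with its sign, as the 4-cyanophenyl member's barrier less the pentafluorophenyl member's, the gap reads -4.1 kcal/mol and then -5.0 kcal/mol: a move of 0.9 kcal/mol. Over 90 counted pairs, made of 50 reactions of this class, by size, the median move is 8.2 kcal/mol for a barrier and 0.2 kcal/mol for a gap, and eight gaps of ten move by 0.3 kcal/mol or less; 16 of the pairs have a gap that is called at B3LYP-D3(BJ)/def2-SVP: at ωB97M-V/def2-TZVP the order is kept in 16 of these, turned round in none and too close to call in none; the count holds this pair too. With a further pair of the class in view, the estimate of the gap at ωB97M-V/def2-TZVP is the gap at B3LYP-D3(BJ)/def2-SVP, to within 0.3 kcal/mol in eight cases of ten; the barriers themselves move at least twice as far: 8.2 kcal/mol in the median against 0.2 kcal/mol; the 0.3 kcal/mol comes from the spread of the gaps' moves and holds nothing of the error of either level. This pair's gap moves by 0.9 kcal/mol, beyond the 0.3 kcal/mol that eight of ten keep; the pair's order holds: the 4-cyanophenyl member has the lower barrier at B3LYP-D3(BJ)/def2-SVP and at ωB97M-V/def2-TZVP.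

How often such an estimate holds was counted on some computed cases of the class; for further cases it may hold less often.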